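The drawing settles the first question, which groups sit at the reacting atoms: `CCOC(=O)[C:7]#[N+:5][S-:2].Fc1ccc([CH:1]=[O:6])cc1>>CCOC(=O)[C:7]1=[N:5][S:2][O:6][C@H:1]1c1ccc(F)cc1`. On the left, C7 carries an ethyl ester group and is triply bonded to N5, and N5 bears the terminal sulfur S2. N5 has a formal positive charge and S2 a formal negative one. In the other molecule, C1 is an aldehyde carbon with one hydrogen and a phenyl ring that has fluorine at its para position, and O6 is doubly bonded to C1.

Which bonds have to change? C7-C1 forms and S2-O6 forms, and these two new bonds close the ring C7, N5, S2, O6, C1. C1-O6 drops to a single bond. C7-N5 is drawn triple on the left and double on the right.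

The step drawn here, read from left to right, is a 1,3-dipolar cycloaddition of a nitrile sulfide to a carbonyl group. This way round is one of two ways in which these two partners could add; calculation alone does not settle which way such partners take in an experiment.

How high is the saddle point of this step? That saddle point and the minima on both sides were optimised at B3LYP-D3(BJ)/def2-SVP, and each other level named below is a single point on those structures. The level is B3LYP-D3(BJ)/def2-SVP in the gas phase, the energies are given in electronic energy and a barrier is counted from the separated molecules, unless something else is named. On this basis the calculation finds an 11.6 kcal/mol barrier in electronic energy above the separated molecules at B3LYP-D3(BJ)/def2-SVP in the gas phase. The two ends of the step are separated by a reaction energy of -16.1 kcal/mol in electronic energy between the separate, relaxed molecules of the two sides at B3LYP-D3(BJ)/def2-SVP in the gas phase.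

How far does the barrier differ from one level to another? And what becomes of the reaction energy? Take M06-2X/def2-TZVP next. The single point there yields a 17.6 kcal/mol barrier in electronic energy above the separated molecules at M06-2X/def2-TZVP//B3LYP-D3(BJ)/def2-SVP in the gas phase. Set against B3LYP-D3(BJ)/def2-SVP, M06-2X/def2-TZVP//B3LYP-D3(BJ)/def2-SVP raises the barrier, counted from the separated molecules, by 6.0 kcal/mol; both barriers are in electronic energy in the gas phase. For the two ends of the step the calculation has a reaction energy of -24.8 kcal/mol in electronic energy between the separate, relaxed molecules of the two sides at M06-2X/def2-TZVP//B3LYP-D3(BJ)/def2-SVP in the gas phase.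

What does ωB97M-V/def2-TZVP give for the same saddle point? Its single point yields a 14.9 kcal/mol barrier in electronic energy above the separated molecules at ωB97M-V/def2-TZVP//B3LYP-D3(BJ)/def2-SVP in the gas phase. Set against B3LYP-D3(BJ)/def2-SVP, ωB97M-V/def2-TZVP//B3LYP-D3(BJ)/def2-SVP raises the barrier, counted from the separated molecules, by 3.3 kcal/mol; both barriers are in electronic energy in the gas phase. The two ends of the step now stand at a reaction energy of -29.3 kcal/mol in electronic energy between the separate, relaxed molecules of the two sides at ωB97M-V/def2-TZVP//B3LYP-D3(BJ)/def2-SVP in the gas phase.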